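The bonds of this step change in a ring of five reacting atoms at the transition state, and the reaction as drawn is `Clc1cccc([C:2]#[N+:9][O-:5])c1.COC(=O)[C:6]#[C:8]C(F)(F)F>>COC(=O)[c:6]1[o:5][n:9][c:2](-c2cccc(Cl)c2)[c:8]1C(F)(F)F`.

Which atoms do the two reactants bring to that ring? One partner is the nitrile oxide `Clc1cccc([C:2]#[N+:9][O-:5])c1`. Its C2 is triple-bonded to N9, N9 bears a formal positive charge, and O5 on N9 bears a formal negative charge. C2 also carries the benzene ring, with the chlorine atom meta to that link. The other partner is the alkyne `COC(=O)[C:6]#[C:8]C(F)(F)F`. C6 and C8 share the triple bond, with the ester group on C6 and the trifluoromethyl group on C8.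

Which ends meet? The product is the isoxazole `COC(=O)[c:6]1[o:5][n:9][c:2](-c2cccc(Cl)c2)[c:8]1C(F)(F)F`. In it C2 is bonded to C8 and O5 is bonded to C6, so C2-C8 and O5-C6 are the new bonds. Two bonds form, and every atom of both reactants stays in the one product.

What becomes of the two triple bonds? C2-N9 drops to a double bond in the product as drawn. C8-C6 drops to a double bond as well. N9 and O5 stay joined, and the formal charges of the nitrile oxide are gone from the drawn product.

Where does each group end up? Walking round the product ring from C6, one meets O5, N9, C2 and C8, and C8 closes back to C6. The ester group stays on C6, the trifluoromethyl group on C8 and the chlorophenyl group on C2.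

Each number in a solvent rests on single points at the gas-phase geometries, in electronic energy at B3LYP-D3(BJ)/def2-SVP, and is set against the gas phase; the barrier is counted from the complex of the two partners; up to 0.5 kcal/mol counts as about the same.

The calculation arrives at a barrier of 16.3 kcal/mol in the gas phase.

With the conductor-like model, acetonitrile lowers the barrier by 0.5 kcal/mol; toluene lowers it by 0.3 kcal/mol: both count as about the same as in the gas phase.

With SMD, acetonitrile lowers the barrier by 0.4 kcal/mol; toluene lowers it by 0.1 kcal/mol: both count as about the same as in the gas phase.

Which of the two continuum models is used, the conductor-like one or SMD, moves the barrier by no more than 0.5 kcal/mol for either solvent.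

The charges are IAO charges.

The labelled atoms are C2, N9 and O5 of the nitrile oxide and C6 and C8 of the alkyne; at them C2-C8 and O5-C6 form, C2-N9 and C8-C6 each drop to a double bond, and N9 and O5 stay joined.

At the transition state the labelled atoms bear about as much charge, signs aside, as at the reactant end of the path.

Take 100 steps computed alike whose labelled atoms bear about as much charge, signs aside, at the transition state: acetonitrile in the conductor-like model lowers the barrier in 51 of them, leaves it about the same in 33 and raises it in 16; this step is among the 33 with about the same barrier; in SMD acetonitrile leaves this step's barrier about the same.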